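`Fc1ccccc1C1([S@H+:3][SiH2-:7])CC1`

Question: how high is the barrier of the step drawn below, and how far does that number differ from one level of theory to the next?

Answer: the bond S3-H3 has to break and the bond Si7-H3 has to form, as the reaction shows: `Fc1ccccc1C1([S@H+:3][SiH2-:7])CC1>>Fc1ccccc1C1([S:3][SiH3:7])CC1`. In the reactant, S3 carries three bonds, to the carbon of the three-membered ring, to Si7 and to H3, and it bears a formal positive charge, while Si7 bears a formal negative one. In the product, the former H3 is bonded to Si7, which now holds three hydrogens, and neither atom bears a formal charge. The three-membered ring and the fluorinated benzene ring stand on the same carbon, and no bond of either changes as drawn. The step drawn here, read from left to right, is a shift of a hydrogen from sulfur to silicon in the Lewis adduct of a silylene with a single thiol molecule, the second half of the insertion into the S-H bond, computed in the gas phase.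

The saddle point and the minima on both sides were optimised at B3LYP-D3(BJ)/def2-SVP, and each other level in this answer is a single point on those geometries. Three questions are open. How high does the saddle point stand above the reactant? How much energy lies between reactant and product? And how far do the values differ at the other levels?

Energies are given in electronic energy at B3LYP-D3(BJ)/def2-SVP in the gas phase and a barrier is counted from the reactant at its lowest located minimum, unless something else is named. The calculation gives a barrier of 16.3 kcal/mol above the reactant at its lowest located minimum, in electronic energy at B3LYP-D3(BJ)/def2-SVP in the gas phase. Between the two ends of the step it finds a reaction energy of -43.5 kcal/mol between the reactant and the product, each at its lowest located minimum, in electronic energy at B3LYP-D3(BJ)/def2-SVP in the gas phase.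

A single point on the same structures yields, for the saddle point, a barrier of 19.6 kcal/mol above the reactant at its lowest located minimum, in electronic energy at M06-2X/def2-TZVP//B3LYP-D3(BJ)/def2-SVP in the gas phase. For the two ends of the step, it yields a reaction energy of -45.2 kcal/mol between the reactant and the product, each at its lowest located minimum, in electronic energy at M06-2X/def2-TZVP//B3LYP-D3(BJ)/def2-SVP in the gas phase. Set against B3LYP-D3(BJ)/def2-SVP, M06-2X/def2-TZVP//B3LYP-D3(BJ)/def2-SVP raises the barrier, counted from the reactant at its lowest located minimum, by 3.3 kcal/mol; both barriers are in electronic energy in the gas phase.

A second single point on these structures yields, for the saddle point, a barrier of 20.0 kcal/mol above the reactant at its lowest located minimum, in electronic energy at ωB97X-D/def2-TZVP//B3LYP-D3(BJ)/def2-SVP in the gas phase. The two ends of the step stand apart by a reaction energy of -45.9 kcal/mol between the reactant and the product, each at its lowest located minimum, in electronic energy at ωB97X-D/def2-TZVP//B3LYP-D3(BJ)/def2-SVP in the gas phase. Set against B3LYP-D3(BJ)/def2-SVP, ωB97X-D/def2-TZVP//B3LYP-D3(BJ)/def2-SVP raises the barrier, counted from the reactant at its lowest located minimum, by 3.7 kcal/mol; both barriers are in electronic energy in the gas phase.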